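Let us start today from the frontier orbital energies of the two molecules in this reaction: `CCC[C:9]1=[CH:13][CH2:11][CH2:3][CH:6]=[C:4]1C.[CH:10]#[CH:2]>>CCC[c:9]1[cH:13][cH:11][cH:3][cH:6][c:4]1C.[CH2:10]=[CH2:2]`. To keep the names straight, partner A is `CCC[C:9]1=[CH:13][CH2:11][CH2:3][CH:6]=[C:4]1C`, which bears C3, C4, C6, H3, C9, C11, H11 and C13, and partner B is `[CH:10]#[CH:2]`, which bears C2 and C10. On the first molecule you find the HOMO of partner A at -5.6 eV at B3LYP-D3(BJ)/def2-SVP and the LUMO of partner A at -0.5 eV at B3LYP-D3(BJ)/def2-SVP. On the second you find the HOMO of partner B at -8.0 eV at B3LYP-D3(BJ)/def2-SVP and the LUMO of partner B at 1.0 eV at B3LYP-D3(BJ)/def2-SVP. Which pairing of a filled orbital with an empty one has the narrower gap? The gap from the HOMO of partner A to the LUMO of partner B at B3LYP-D3(BJ)/def2-SVP, 6.6 eV, is smaller than the gap from the HOMO of partner B to the LUMO of partner A at B3LYP-D3(BJ)/def2-SVP, 7.4 eV.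

Now turn to the drawing. The step drawn here, read from left to right, is a transfer of two hydrogens from a cyclohexadiene to an alkyne, drawn as one step. What has to change? H11-C10 forms, H3-C2 forms, H11-C11 breaks and C3-H3 breaks. Look at where these atoms sit. C11 and C3 are neighbours in the six-membered ring, and each carries one of the hydrogens that move. The propyl group stands on C9 and the methyl group on C4, and C11 and C3 carry nothing beyond their hydrogens. C10 and C2 are the two carbons of the triple bond, and each takes up one hydrogen. So what do you want to know? How long are these four bonds at the saddle point, do the hydrogens travel one at a time, and does charge pass between the partners?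

Take the lengths. The optimised structure has 1.52 Å for H11-C10 and 1.52 Å for H3-C2 and 1.25 Å for H11-C11 and 1.25 Å for C3-H3 at the transition state, and it carries a single imaginary frequency of 1255i cm-1. From here on, the charges are IAO charges and the bond orders are of Wiberg's kind, in the IAO basis, at B3LYP-D3(BJ)/def2-SVP. How far has each bond come? On average the four forming and breaking bonds stand at 34% of their change in bond order at the transition state, and H11-C10, H3-C2, H11-C11 and C3-H3 are about equally far along at the transition state. Where on the path does this structure lie? This is an early transition state. And the timing of the hydrogens? Along the path the bonds change in one stage. Along the path H3-C2 and H11-C10 change together, and along the path H11-C11 and C3-H3 change together. What about the charge? Partner A has given up 0.12 e of charge at the transition state, and partner B has taken up 0.12 e of charge at the transition state.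

Now for the energies. Energies are given in electronic energy at ωB97M-V/def2-TZVP//B3LYP-D3(BJ)/def2-SVP in the gas phase and a barrier is counted from the complex of the two partners, unless something else is named. How high is the climb? The step has a barrier that comes to 36.6 kcal/mol in electronic energy above the complex of the two partners at ωB97M-V/def2-TZVP//B3LYP-D3(BJ)/def2-SVP in the gas phase. And where does it end? The step closes with a reaction energy that comes to -50.6 kcal/mol in electronic energy between the minima at the two ends of the path at ωB97M-V/def2-TZVP//B3LYP-D3(BJ)/def2-SVP in the gas phase.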